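Two bonds have to be made in `Br[c:8]1o[cH:5][cH:4][cH:6]1.c1cc(C[CH:1]=[O:9])co1>>Br[C@:8]12O[C@H:5]([CH:4]=[CH:6]1)[O:9][C@@H:1]2Cc1ccoc1`: C8-C1 and C5-O9. On the left stands a furan ring in which C8 carries the bromine and is bonded to the ring oxygen; C5 is the other carbon bonded to that oxygen. Its partner is an aldehyde with C1 as the carbonyl carbon and O9 as the carbonyl oxygen, and a second furan ring hangs on the methylene group bonded to C1. No atom leaves. C1-O9 drops to a single bond, as do C8-C6 and C4-C5, while C6-C4 rises to a double bond. The ring oxygen then bridges C8 and C5, and the bromine stays on C8.

As drawn, from left to right, this step is a hetero-Diels-Alder reaction of a diene with a heterodienophile.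

The saddle point and the minima on both sides were optimised at B3LYP-D3(BJ)/def2-SVP, and each other level here is a single point on those structures. At the saddle point the reacting atoms form a ring of six atoms, and its shape is endo. How high is the barrier to closing the two new bonds? What do the other levels give for it? And where does the bridged product stand against the starting molecules?

For a start, energies are given in electronic energy at B3LYP-D3(BJ)/def2-SVP in the gas phase and a barrier is counted from the separated molecules, unless something else is named. The calculation gives a barrier that comes to 20.2 kcal/mol above the separated molecules, in electronic energy at B3LYP-D3(BJ)/def2-SVP in the gas phase. A single point with another basis set brings a barrier that comes to 18.3 kcal/mol above the separated molecules, in electronic energy at B3LYP-D3(BJ)/6-31G(d)//B3LYP-D3(BJ)/def2-SVP in the gas phase. A single point with another functional, on the original basis set, brings a barrier that comes to 17.0 kcal/mol above the separated molecules, in electronic energy at PBE0-D3(BJ)/def2-SVP//B3LYP-D3(BJ)/def2-SVP in the gas phase.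

Now the bridged product. For this step, the optimised structures have a reaction energy that comes to 3.3 kcal/mol between the separate, relaxed molecules of the two sides, in electronic energy at B3LYP-D3(BJ)/def2-SVP in the gas phase. The single point with another basis set has a reaction energy that comes to 0.6 kcal/mol between the separate, relaxed molecules of the two sides, in electronic energy at B3LYP-D3(BJ)/6-31G(d)//B3LYP-D3(BJ)/def2-SVP in the gas phase. The single point with another functional has a reaction energy that comes to -3.9 kcal/mol between the separate, relaxed molecules of the two sides, in electronic energy at PBE0-D3(BJ)/def2-SVP//B3LYP-D3(BJ)/def2-SVP in the gas phase.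

Back to the barrier that closes C8-C1 and C5-O9, and to the basis set once more: from B3LYP-D3(BJ)/def2-SVP to B3LYP-D3(BJ)/6-31G(d)//B3LYP-D3(BJ)/def2-SVP the barrier, counted from the separated molecules, falls by 1.9 kcal/mol; both barriers are in electronic energy in the gas phase. With the change of functional, from B3LYP-D3(BJ)/def2-SVP to PBE0-D3(BJ)/def2-SVP//B3LYP-D3(BJ)/def2-SVP the barrier, counted from the separated molecules, falls by 3.2 kcal/mol; both barriers are in electronic energy in the gas phase.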